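`C/[C:9]([C:5]#N)=[C:4](\C)[CH:1]=O`

The ring in which the bonds change has four atoms at the saddle point, C1, C4, C9 and C5, in the step `C/[C:9]([C:5]#N)=[C:4](\C)[CH:1]=O>>C[C:9]#[C:4]C.N#[C:5][CH:1]=O`. In this step, as in every member of its class, a carbon-carbon bond forms, two carbon-carbon bonds break and a carbon-carbon double bond becomes a triple bond; the members are steps that start from one molecule, all from a public data set and recomputed here. In the steps of one class the same bonds change and the same ones share an atom; the members have at most 10 non-hydrogen atoms.

The reactant `C/[C:9]([C:5]#N)=[C:4](\C)[CH:1]=O` is an open-chain alkene with the C4-C9 double bond at its centre. C9 bears a methyl group and the cyano group, whose carbon is C5; C4 bears a methyl group and the formyl group, whose carbon is C1. As drawn, the two methyl groups stand on the same side of the double bond, and the cyano and formyl groups share the other side. In the reactant, C1 and C5 share no bond, and each is attached to one alkene carbon. In the step, the C1-C5 bond forms between the formyl carbon and the cyano carbon, C4-C1 and C9-C5 break, and C4-C9 rises to a triple bond. One molecule gives two: `C[C:9]#[C:4]C`, an alkyne whose triple-bond carbons C4 and C9 each bear a methyl group, and `N#[C:5][CH:1]=O`, in which the formyl carbon C1 now bears the cyano group.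

In this class one molecule passes through the saddle point; its barriers here are measured from the minimum at the reactant end of the path, at B3LYP-D3(BJ)/def2-SVP, gas phase, on that level's own geometries and harmonic frequencies. No vibration is ever at rest; what all of them keep at absolute zero is the zero-point energy, and its change enters the barrier. This step has an electronic barrier of 93.7 kcal/mol; with zero-point energy it stands at 90.4 kcal/mol: a correction of -3.3 kcal/mol. Four in five of 52 counted steps of the class show a correction from -3.9 kcal/mol to -2.8 kcal/mol, median -3.4 kcal/mol; this step's correction lies inside that range. The rule to carry over: electronic barrier less 3.4 kcal/mol gives the barrier with zero-point energy, within 0.6 kcal/mol for at least four in five counted steps. Checked on this step itself: 90.3 kcal/mol from the rule, 90.4 kcal/mol from the calculation, a distance of 0.1 kcal/mol, inside the margin.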